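Here is the drawing you have in front of you: `Fc1c(F)c(F)c([C:6]2=[CH:2][CH:4]=[CH:5][C@@H:1]2[SiH3:9])c(F)c1F>>Fc1c(F)c(F)c([C@@:6]2([SiH3:9])[CH:2]=[CH:4][CH:5]=[CH:1]2)c(F)c1F`. Start with the groups. C1 carries the silyl group and one hydrogen, and its ring neighbour C6 carries the pentafluorophenyl group. The ring has five members, with C6 doubly bonded to C2 and C4 doubly bonded to C5. What must happen? Si9-C1 breaks and Si9-C6 forms, which puts the silyl group on the same carbon as the pentafluorophenyl group. In the same step C1-C5 and C2-C4 rise to double bonds, while C6-C2 and C4-C5 drop to single bonds.

As drawn, from left to right, this step is a [1,5]-sigmatropic shift of a silyl group around a cyclopentadiene ring.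

The saddle point and the minima on both sides were optimised at B3LYP-D3(BJ)/def2-SVP, and every other level you will meet today is a single point on those geometries. So you have two open questions. How high is the barrier, and how far does that number differ from level to level?

Energies are given in electronic energy at B3LYP-D3(BJ)/def2-SVP in the gas phase, unless something else is named, and a barrier is counted from the reactant at its lowest located minimum. On the geometry's own level, the calculation gives a barrier in electronic energy above the reactant at its lowest located minimum at B3LYP-D3(BJ)/def2-SVP in the gas phase that comes to 17.7 kcal/mol. For the two sides of the step you get a reaction energy in electronic energy between the separate, relaxed molecules of the two sides at B3LYP-D3(BJ)/def2-SVP in the gas phase that comes to 8.9 kcal/mol.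

What do you get with the dispersion term left out? You get a barrier in electronic energy above the reactant at its lowest located minimum at B3LYP/def2-SVP//B3LYP-D3(BJ)/def2-SVP in the gas phase that comes to 18.4 kcal/mol. Beside it stands a reaction energy in electronic energy between the separate, relaxed molecules of the two sides at B3LYP/def2-SVP//B3LYP-D3(BJ)/def2-SVP in the gas phase that comes to 9.8 kcal/mol. At B3LYP-D3(BJ)/def2-SVP, in electronic energy, the D3(BJ) dispersion term moves the barrier, counted from the reactant at its lowest located minimum, by 0.7 kcal/mol, which counts as about the same.

Now put the dispersion term back and swap the basis set. What comes out? The next single point brings a barrier in electronic energy above the reactant at its lowest located minimum at B3LYP-D3(BJ)/6-31G(d)//B3LYP-D3(BJ)/def2-SVP in the gas phase that comes to 17.8 kcal/mol. With it comes a reaction energy in electronic energy between the separate, relaxed molecules of the two sides at B3LYP-D3(BJ)/6-31G(d)//B3LYP-D3(BJ)/def2-SVP in the gas phase that comes to 8.8 kcal/mol. Going from B3LYP-D3(BJ)/def2-SVP to B3LYP-D3(BJ)/6-31G(d)//B3LYP-D3(BJ)/def2-SVP, in electronic energy in the gas phase, moves the barrier, counted from the reactant at its lowest located minimum, by 0.0 kcal/mol, which counts as about the same.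

And with a third basis set? Here you read a barrier in electronic energy above the reactant at its lowest located minimum at B3LYP-D3(BJ)/def2-TZVP//B3LYP-D3(BJ)/def2-SVP in the gas phase that comes to 18.1 kcal/mol. The two sides stand at a reaction energy in electronic energy between the separate, relaxed molecules of the two sides at B3LYP-D3(BJ)/def2-TZVP//B3LYP-D3(BJ)/def2-SVP in the gas phase that comes to 8.9 kcal/mol. Going from B3LYP-D3(BJ)/def2-SVP to B3LYP-D3(BJ)/def2-TZVP//B3LYP-D3(BJ)/def2-SVP, in electronic energy in the gas phase, moves the barrier, counted from the reactant at its lowest located minimum, by 0.4 kcal/mol, which counts as about the same.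

Keep that basis set and take a different functional, the last level of the series. You now have a barrier in electronic energy above the reactant at its lowest located minimum at M06-2X/def2-TZVP//B3LYP-D3(BJ)/def2-SVP in the gas phase that comes to 14.8 kcal/mol. For the two sides the figure is a reaction energy in electronic energy between the separate, relaxed molecules of the two sides at M06-2X/def2-TZVP//B3LYP-D3(BJ)/def2-SVP in the gas phase that comes to 7.5 kcal/mol. Going from B3LYP-D3(BJ)/def2-SVP to M06-2X/def2-TZVP//B3LYP-D3(BJ)/def2-SVP, in electronic energy in the gas phase, lowers the barrier, counted from the reactant at its lowest located minimum, by 2.9 kcal/mol.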